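Bonds to sort out in `COc1cccc(/[N:3]=[C:9](\C)[O:5][C:7](C)=O)c1>>COc1cccc([N:3]([C:9](C)=[O:5])[C:7](C)=O)c1`: N3-C7 forms and O5-C7 breaks. The step drawn here, read from left to right, is a Mumm rearrangement.

Reactant, atom by atom. N3 has two partners: a benzene ring, joined by a single bond, and C9, joined by a double bond. That ring carries a methoxy group meta to N3. C9 also holds a methyl group and a single bond to O5. O5 has two partners, C9 and C7, both through single bonds. C7 is the carbonyl carbon of an acetyl group, with its own methyl group and a doubly bonded oxygen that has no label. Read along the chain, N3 reaches C7 only through C9 and O5.

Product, same atoms, since the two molecules are isomers. It is an imide: N3 has three partners, namely the ring, C9 and C7, all through single bonds. Two acetyl groups sit on N3, one with C9 as its carbonyl carbon and one with C7. O5 is now a terminal oxygen with C9 as its sole partner.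

Bond by bond, C7 passes from O5 to N3. C9-O5 rises to a double bond, and C9-N3 drops to a single bond. Neither molecule carries a formal charge.

A solvent model enters by single points alone, on the geometries optimised in the gas phase; every barrier here is an electronic energy at B3LYP-D3(BJ)/def2-SVP; every barrier is taken from the reactant at its lowest located minimum. This step's barrier is 17.0 kcal/mol in a conductor-like polarizable continuum model of acetonitrile and 16.2 kcal/mol in the SMD (solvation model based on density) continuum model of acetonitrile; the shift with the change of model is -0.8 kcal/mol. Among the steps counted for the class, 155 in all, a median shift of -0.5 kcal/mol is found, and a span of -0.8 kcal/mol to -0.3 kcal/mol for eight of ten; this step belongs to those counted and lies at the lower edge of that span. When a further step of the class is taken up, take 0.5 kcal/mol off the value in the conductor-like model of acetonitrile, and the result estimates that step's barrier in the SMD model of acetonitrile, in most cases within 0.3 kcal/mol, the span's greatest distance from the median; the margin speaks of the shift alone and leaves open whether either model is right; the margin of this class is larger than half of its median shift (0.3 kcal/mol against 0.5 kcal/mol): in eight of ten counted steps the barrier shifts the same way, by -0.8 kcal/mol at one end and -0.3 kcal/mol at the other. Carried out on this step, the rule gives 17.0 kcal/mol less 0.5 kcal/mol, that is 16.5 kcal/mol, beside 16.2 kcal/mol computed in the SMD model of acetonitrile, and that leaves 0.3 kcal/mol, inside the margin; without the 0.5 kcal/mol of the rule the gap is 0.8 kcal/mol.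

How often such an estimate holds was counted on some computed cases of the class; for further cases it may hold less often.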